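The bonds to be made and broken can be read off the reaction as drawn, `O=[N+]([O-])/[CH:9]=[CH:5]/[CH:8]=[CH2:4].CC(=O)/[CH:6]=[CH:1]/C(F)(F)F>>CC(=O)[C@@H:6]1[C@@H:9]([N+](=O)[O-])[CH:5]=[CH:8][CH2:4][C@H:1]1C(F)(F)F`. Two bonds form, C4-C1 and C9-C6, and no bond breaks outright. C1-C6 drops to a single bond, and so do C4-C8 and C5-C9, while C8-C5 rises to a double bond. The step drawn here, read from left to right, is a Diels-Alder reaction. The nitro group stands on C9, the acetyl group on C6 and the trifluoromethyl group on C1. The product holds a six-membered ring of carbon atoms.

The saddle point and the minima on both sides were optimised at B3LYP-D3(BJ)/def2-SVP, in gas phase. At the saddle point the reacting atoms form a ring of six atoms, and the transition state is exo, with the acetyl carbonyl group s-cis to the reacting C1-C6 double bond. Every other level in this account is a single point on those geometries. How high is the barrier at the geometry's own level? What does each of the other levels give for it? And how far does each of those numbers stand from the first? The level is B3LYP-D3(BJ)/def2-SVP in the gas phase and the energies are given in electronic energy, unless something else is named; a barrier is counted from the separated molecules.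

The step has a 5.3 kcal/mol barrier at B3LYP-D3(BJ)/def2-SVP in the gas phase, in electronic energy, above the separated molecules. The first single point yields a 17.6 kcal/mol barrier at B3LYP/def2-SVP//B3LYP-D3(BJ)/def2-SVP in the gas phase, in electronic energy, above the separated molecules. Changing to another basis set brings a 5.5 kcal/mol barrier at B3LYP-D3(BJ)/6-31G(d)//B3LYP-D3(BJ)/def2-SVP in the gas phase, in electronic energy, above the separated molecules. A further basis set gives an 11.7 kcal/mol barrier at B3LYP-D3(BJ)/def2-TZVP//B3LYP-D3(BJ)/def2-SVP in the gas phase, in electronic energy, above the separated molecules. The final level, with a different functional and basis set, gives a 13.1 kcal/mol barrier at ωB97X-D/6-311+G(d,p)//B3LYP-D3(BJ)/def2-SVP in the gas phase, in electronic energy, above the separated molecules.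

Now the other end of the path. The step comes with a reaction energy of -49.7 kcal/mol at B3LYP-D3(BJ)/def2-SVP in the gas phase, in electronic energy, between the separate, relaxed molecules of the two sides. The sequence of levels continues with a reaction energy of -38.3 kcal/mol at B3LYP/def2-SVP//B3LYP-D3(BJ)/def2-SVP in the gas phase, in electronic energy, between the separate, relaxed molecules of the two sides, and then with a reaction energy of -48.5 kcal/mol at B3LYP-D3(BJ)/6-31G(d)//B3LYP-D3(BJ)/def2-SVP in the gas phase, in electronic energy, between the separate, relaxed molecules of the two sides. Next stand a reaction energy of -38.6 kcal/mol at B3LYP-D3(BJ)/def2-TZVP//B3LYP-D3(BJ)/def2-SVP in the gas phase, in electronic energy, between the separate, relaxed molecules of the two sides and a reaction energy of -50.6 kcal/mol at ωB97X-D/6-311+G(d,p)//B3LYP-D3(BJ)/def2-SVP in the gas phase, in electronic energy, between the separate, relaxed molecules of the two sides.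

That leaves the distance of each barrier from the one at the geometry's own level, in the same sequence of levels. To begin, with B3LYP-D3(BJ)/def2-SVP as the reference, B3LYP/def2-SVP//B3LYP-D3(BJ)/def2-SVP gives a barrier, counted from the separated molecules, that is 12.3 kcal/mol higher, in electronic energy in the gas phase. Next, with B3LYP-D3(BJ)/def2-SVP as the reference, B3LYP-D3(BJ)/6-31G(d)//B3LYP-D3(BJ)/def2-SVP moves the barrier, counted from the separated molecules, by no more than 0.2 kcal/mol, which counts as about the same, in electronic energy in the gas phase. Then, with B3LYP-D3(BJ)/def2-SVP as the reference, B3LYP-D3(BJ)/def2-TZVP//B3LYP-D3(BJ)/def2-SVP gives a barrier, counted from the separated molecules, that is 6.4 kcal/mol higher, in electronic energy in the gas phase. Finally, with B3LYP-D3(BJ)/def2-SVP as the reference, ωB97X-D/6-311+G(d,p)//B3LYP-D3(BJ)/def2-SVP gives a barrier, counted from the separated molecules, that is 7.8 kcal/mol higher, in electronic energy in the gas phase.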